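`c1cc([CH:7]=[CH2:4])co1.C[C:9](=[O:6])[O:2][OH:10]`

Question: how does the transfer of O10 from `CC(=O)OO` to the vinyl group of `C=Cc1ccoc1` run along its path, where does the transition state lie, and how high is the barrier?

Start with the structures as drawn. In `c1cc([CH:7]=[CH2:4])co1` the double bond C4-C7 has two unlike ends. C4 is a terminal methylene carbon, while C7 carries one hydrogen and is attached to a carbon of the furan ring. In `C[C:9](=[O:6])[O:2][OH:10]` the carbon C9 bears a methyl group, the carbonyl oxygen O6 and the oxygen O2. O2 is joined to O10, and O10 carries H10. The products are the epoxide `c1cc([C@H:7]2[CH2:4][O:10]2)co1` and the acid `C[C:9](=[O:2])[OH:6]`. To get there, C4-O10 forms and C7-O10 forms, which closes a three-membered ring. O10-O2 breaks, O10-H10 breaks, and H10-O6 forms. In the drawn structures C4-C7 drops to a single bond, and the double bond at C9 moves from O6 to O2.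

From the structures alone, the forecaster pictured the oxygen transfer as a single event through one transition state, and it expected the proton to move across with no second barrier and no intermediate. The forecaster reasoned that the stretching of the bond between the two oxygens is what lets O10 engage the alkene, so this bond should change before H10 arrives on O6. The proton shift was thought to be a small motion that would finish only beyond the top of the barrier. The forecaster argued that the furan ring feeds electron density into the vinyl group, so the alkene should be a good nucleophile and the step should release energy. The forecaster therefore concluded that the transition state would come early and that the barrier would be low for a reaction of this kind.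

Now the path itself, with two conventions set down beforehand. Throughout, by bond order is meant the Wiberg bond order in the IAO basis, by charge the IAO charge. In addition, energies are given in electronic energy at B3LYP-D3(BJ)/def2-SVP in the gas phase, unless something else is named, and a barrier is counted from the complex of the two partners.

The place to look is the top of the climb, at O10 and its four partners C4, C7, O2 and H10: at 31% of the stretch of the path in which the bonds change the electronic energy at B3LYP-D3(BJ)/def2-SVP in the gas phase is 19.8 kcal/mol above the complex of the two partners, with C4-O10 at 1.94 Å (bond order 0.39), C7-O10 at 2.34 Å (0.18), H10-O6 at 1.66 Å (0.14), O10-H10 at 1.00 Å (0.72), O10-O2 at 1.83 Å (0.52). This point is the saddle point itself, as the transition state lies at 31% of the stretch of the path in which the bonds change. On its position, the blind forecast that the transition state would be early holds: judged by how far the bond changes have come, the transition state is early.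

What remains to be followed from here is the ring closure at C7 and the passage of H10 from O10 to O6. The end of the stretch displays both: at 100% of the stretch of the path in which the bonds change the electronic energy at B3LYP-D3(BJ)/def2-SVP in the gas phase is 25.1 kcal/mol below the complex of the two partners, with C4-O10 at 1.39 Å (bond order 0.97), C7-O10 at 1.77 Å (0.72), H10-O6 at 1.00 Å (0.70), O10-H10 at 1.60 Å (0.16), O10-O2 at 2.44 Å (0.02).

Do the bonds change as one group or in sequence? Among the two bonds from O10 to carbon, along the path C7-O10 lags behind C4-O10. For the proton, along the path H10-O6 and O10-H10 change together. Concerning the peroxide bond and the proton, the blind forecast that O10-O2 would change before H10-O6 along the path holds: along the path O10-O2 changes before H10-O6. The forecast that the path would run in one stage holds: along the path the bonds change in one stage.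

Last comes the height of the climb. The path's own top corresponds to a barrier of 19.8 kcal/mol in electronic energy above the complex of the two partners at B3LYP-D3(BJ)/def2-SVP in the gas phase. A single-point energy on the same geometries yields a barrier of 29.9 kcal/mol in electronic energy above the complex of the two partners at ωB97M-V/def2-TZVP//B3LYP-D3(BJ)/def2-SVP in the gas phase. As to the number put forward from the structures, the blind forecast of 12.0 kcal/mol for the barrier in electronic energy above the complex of the two partners at B3LYP-D3(BJ)/def2-SVP in the gas phase was 7.8 kcal/mol too low.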